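As drawn, `Br[c:5]1o[cH:1][cH:2][cH:3]1.N#C[C:8]#[CH:9]>>N#C[C:8]1=[CH:9][C@:5]2(Br)O[C@H:1]1[CH:2]=[CH:3]2` places a bromine atom on C5 of the furan ring, directly beside the ring oxygen, and a cyano group on C8 of the alkyne. The step drawn here, read from left to right, is a Diels-Alder reaction with an alkyne as the dienophile.

The diene is the bromofuran `Br[c:5]1[cH:3][cH:2][cH:1]o1`, a five-membered ring of one oxygen and four carbons. The two carbons attached to the oxygen are C5 and C1: C5 carries the bromine and C1 a hydrogen. C3 and C2, each with one hydrogen, complete the ring, with C3 attached to C5 and C2 attached to C1. The dienophile is `[CH:9]#[C:8]C#N`, a chain of four heavy atoms: the nitrogen is triply bonded to the nitrile carbon, that carbon is attached to C8, and C8 is triply bonded to C9, which carries a hydrogen.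

Two bonds form. C5-C9 joins the bromine-bearing carbon of the furan to the hydrogen-bearing end of the alkyne, and C1-C8 joins the hydrogen-bearing carbon of the furan to the cyano-bearing end. At the saddle point, the reacting atoms C5, C9, C8, C1, C2 and C3 form a ring of six atoms. In the furan drawn with alternating bonds, C5-C3 and C2-C1 are double and C3-C2 is single. C5-C3 drops to a single bond, C2-C1 drops to a single bond, C3-C2 rises to a double bond, and the triple bond C9-C8 becomes a double bond.

What is new in the product `N#C[C:8]1=[CH:9][C@@:5]2(Br)[CH:3]=[CH:2][C@@H:1]1O2` is a six-membered carbon ring, spanned by the oxygen as a bridge between C5 and C1. C5 now bears the bromine, the bridging oxygen, C3 and C9; C1 bears a hydrogen, the bridging oxygen, C2 and C8.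

Electronic energies in the gas phase, barriers from the separated molecules; both levels on geometries from B3LYP-D3(BJ)/def2-SVP. At M06-2X/def2-TZVP this step's barrier is 21.8 kcal/mol, at ωB97M-V/def2-TZVP 21.1 kcal/mol: a move by -0.7 kcal/mol. That move has a median of +0.1 kcal/mol in its class (78 steps computed alike) and runs from -0.5 kcal/mol to +0.7 kcal/mol in eight of ten: this step lies under the lower end of that span. The class's median move, +0.1 kcal/mol, is small: what counts on a next step of this class computed alike is the allowance: the barrier at M06-2X/def2-TZVP with the median added came within 0.6 kcal/mol of the barrier at ωB97M-V/def2-TZVP in eight of ten or more of these steps. Tried on this step: 21.9 kcal/mol expected, 21.1 kcal/mol found at ωB97M-V/def2-TZVP: off by 0.8 kcal/mol, outside the allowance.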